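`CO[CH:4]=[C:9]=O.CC(C)C=[C:3]=[O:6]`

Look for C4-C3 and C9-O6, the two bonds you have to make, and ask what becomes of C4-C9 and C3-O6 in this reaction: `CO[CH:4]=[C:9]=O.CC(C)C=[C:3]=[O:6]>>CO[C@H:4]1[C:9](=O)[O:6]/[C:3]1=C\C(C)C`. As drawn, from left to right, this step is a [2+2] cycloaddition of two ketenes to a 4-alkylidene beta-lactone (the diketene type).

What do you have on the left? Two ketenes. In `CO[CH:4]=[C:9]=O`, C9 is the central carbon of the ketene unit and C4 is its end carbon, which bears the methoxy group and a hydrogen. In `CC(C)C=[C:3]=[O:6]`, the central carbon is C3, double-bonded to O6, and the isopropyl group stands on the other end of the ketene unit. And on the right? `CO[C@H]1C(=O)O/C1=C\C(C)C` is one molecule with a four-membered ring.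

Now you can name the changes. C4-C3 forms, joining the end carbon of the methoxy partner to the central carbon of the isopropyl partner. C9-O6 forms as well, from the oxygen of the isopropyl partner to the central carbon of the methoxy partner. C4-C9 drops to a single bond. C3-O6 drops to a single bond as well. What do you find at the reacting atoms in the product? C9 is a carbonyl carbon, and C3 carries an exocyclic double bond to the carbon bearing the isopropyl group. C4 is drawn as a stereocentre, and that exocyclic double bond is drawn with one definite geometry.

Geometries, harmonic frequencies and energies are all computed at B3LYP-D3(BJ)/def2-SVP in the gas phase; the class is one in which two molecules become one; the two reaction energies told here are taken between the separate, relaxed molecules of the two sides, as the product side's energy less the reactant side's; free energies are for ideal gases at 298.15 K, each species at 1 atm. For this step the calculation gives a reaction energy of -38.8 kcal/mol in electronic energy and of -21.0 kcal/mol in free energy: its correction is +17.8 kcal/mol. The entropy term alone comes to +14.4 kcal/mol: the product is one molecule where two moved and turned freely, and that motion is now vibration; zero-point energy and thermal enthalpy make up the other +3.4 kcal/mol of the correction. Over 22,021 computed steps of every class in which two molecules become one (up to 28 non-hydrogen atoms), the middle one of the corrections is +18.1 kcal/mol; four in five stay between +16.1 kcal/mol and +19.7 kcal/mol; so a step of no known class is estimated by its electronic reaction energy plus 18.1 kcal/mol, with 2.0 kcal/mol as the margin. That margin comes from the classes counted, most of them cycloadditions, and does not hold for every class: many steps that join two molecules add only about 15 kcal/mol. In this class by itself 134 steps are counted: a median correction of +17.4 kcal/mol, with four in five from +16.9 kcal/mol to +18.1 kcal/mol; this step lies inside that range. With the class known, add 17.4 kcal/mol to a further step's electronic reaction energy to get the one in free energy, with a margin of 0.7 kcal/mol, as far as that range reaches from the median; the margins told here describe the correction's spread, not the reaction energy's accuracy. Worked on this step, the rule by the count of molecules gives -20.7 kcal/mol; computed: -21.0 kcal/mol; 0.3 kcal/mol apart, inside the count's margin of 2.0 kcal/mol. With the class known, -38.8 kcal/mol plus 17.4 kcal/mol comes to -21.4 kcal/mol, which leaves 0.4 kcal/mol to the computed -21.0 kcal/mol, inside the class's margin of 0.7 kcal/mol; the nearer estimate is the coarser one.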